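Which bonds have to be made and broken when this nitrile sulfide meets this alkene, and how high is the barrier?

In the reaction as drawn, `[CH:9]#[N+:3][S-:7].CC[C:6](C=O)=[CH2:8]>>CC[C@@:6]1(C=O)[S:7][N:3]=[CH:9][CH2:8]1`, the bonds to be made are C9-C8 and S7-C6, and the multiple bonds to be reduced are C9-N3 and C8-C6. As drawn, from left to right, this step is a 1,3-dipolar cycloaddition of a nitrile sulfide to an alkene.

Take the left side one molecule at a time. In the nitrile sulfide, C9 carries one hydrogen and is triply bonded to N3, and N3 is singly bonded to S7. The formal charges are drawn as plus on N3 and minus on S7. These three heavy atoms make a chain with C9 and S7 as its two ends. In the alkene, C6 and C8 share the double bond. C8 is a methylene end with two hydrogens, and C6 carries an ethyl group and a formyl group. Neither of these two groups has a bond that changes in this step.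

Now the changes themselves. C9-C8 forms between one end of the chain and the methylene end of the alkene. S7-C6 forms between the other end of the chain and the substituted alkene carbon. C8-C6 drops to a single bond. C9-N3 is drawn triple on the left and double on the right.

What is new on the right is a ring of five atoms, running S7, N3, C9, C8, C6, and both formal charges are gone. C6 now bears S7, C8, the ethyl group and the formyl group, and it is drawn with one defined configuration. C9 keeps its hydrogen and now bears C8, and S7 bears N3 and C6.

The geometries come from B3LYP-D3(BJ)/def2-SVP; the barriers, electronic energies in the gas phase, count from the separated molecules. 2.2 kcal/mol at B3LYP-D3(BJ)/def2-SVP, 7.7 kcal/mol at ωB97M-V/def2-TZVP: this step's barrier moves by +5.5 kcal/mol between the two. Of its class 453 steps are computed alike: for them that move has a median of +5.1 kcal/mol, and eight of ten lie between +4.1 kcal/mol and +6.2 kcal/mol: this step lies inside that span. The barrier at B3LYP-D3(BJ)/def2-SVP with the class's median added came within 1.1 kcal/mol of the barrier at ωB97M-V/def2-TZVP in eight of ten or more of these steps: allow for as much on a next step of the class. For this step the sum is 7.3 kcal/mol and the barrier at ωB97M-V/def2-TZVP 7.7 kcal/mol: 0.4 kcal/mol apart, within the allowance.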